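Before any number is quoted, what do the drawings themselves say? The diene `COC/[CH:5]=[CH:3]/[CH:4]=[CH2:1]` carries a methoxymethyl group on C5, while its other end, C1, is a plain methylene carbon. In the anhydride `O=C1OC(=O)[CH:6]=[CH:2]1`, C2 and C6 are joined by a double bond inside a ring of five atoms, and each of them sits next to a carbonyl group. The product `COC[C@H:5]1[CH:3]=[CH:4][CH2:1][C@H:2]2C(=O)OC(=O)[C@@H:6]12` tells which bonds must change. C1-C2 forms and C5-C6 forms. C1-C4 drops to a single bond, as does C3-C5, and C2-C6 drops to a single bond too, while C4-C3 rises to a double bond. At the saddle point the reacting atoms form a ring of six atoms, and the approach is endo.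

How high is the barrier of this step? The question is incomplete until one knows which energy is meant, from which zero it is counted, and which method supplies it. That has to be fixed at this point: what follows is electronic energy at ωB97M-V/def2-TZVP on geometries from B3LYP-D3(BJ)/def2-SVP in the gas phase wherever nothing else is named, with each barrier counted from the separated molecules. Under that convention the step has a barrier in electronic energy above the separated molecules at ωB97M-V/def2-TZVP//B3LYP-D3(BJ)/def2-SVP in the gas phase that comes to 9.1 kcal/mol.

Is that the only number this saddle point can carry? The geometries can be held fixed while the method is exchanged, and with the saddle point and the minima on both sides kept as optimised at B3LYP-D3(BJ)/def2-SVP, the barrier in electronic energy above the separated molecules in the gas phase comes to 1.4 kcal/mol at B3LYP-D3(BJ)/def2-SVP, 1.3 kcal/mol at B3LYP-D3(BJ)/6-31G(d), 4.2 kcal/mol at PBE0-D3(BJ)/def2-TZVP, 5.7 kcal/mol at ωB97X-D/def2-SVP and 9.1 kcal/mol at ωB97M-V/def2-TZVP.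

How does each value stand against the level that produced the geometries? Start with a change of basis set alone: in electronic energy in the gas phase, the change from B3LYP-D3(BJ)/def2-SVP to B3LYP-D3(BJ)/6-31G(d)//B3LYP-D3(BJ)/def2-SVP moves the barrier, counted from the separated molecules, by 0.1 kcal/mol, which counts as about the same. What happens when functional and basis set are both exchanged? Here, in electronic energy in the gas phase, the change from B3LYP-D3(BJ)/def2-SVP to PBE0-D3(BJ)/def2-TZVP//B3LYP-D3(BJ)/def2-SVP raises the barrier, counted from the separated molecules, by 2.8 kcal/mol. And with another functional in the geometry's own basis set, in electronic energy in the gas phase, the change from B3LYP-D3(BJ)/def2-SVP to ωB97X-D/def2-SVP//B3LYP-D3(BJ)/def2-SVP raises the barrier, counted from the separated molecules, by 4.3 kcal/mol.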